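The forecaster's first thought concerned the alkene of the substrate in this step: `S(CC[C@@H](NC(C)=O)C(NC/[CH:1]=[CH:5]/C(OC)=O)=O)C.[CH:3]1[CH:8]=[CH:7]C[CH:6]=1.FC(F)(F)c1cc(NC(=S)NC2CCCCC2)cc(c1)C(F)(F)F>>C(C[C@@H](NC(=O)C)C(=O)NC[C@@H:1]1[C@@H:6]2C[C@H:7]([C@H:5]1C(=O)OC)[CH:8]=[CH:3]2)SC.N(C(=S)Nc1cc(C(F)(F)F)cc(c1)C(F)(F)F)C1CCCCC1`. The reaction is a Diels-Alder reaction of an unsaturated carbonyl compound with a thiourea beside it. The forecaster was shown the structures, the changing bonds, the method and what was asked, but no number. The forecaster reasoned that the ester group would polarise the alkene and make C1 its electrophilic end. It assumed that the aryl cyclohexyl thiourea would bind the ester carbonyl oxygen and lower the acceptor orbital of the alkene. The forecaster expected the cyclopentadiene to attack C1 first. It concluded that C1-C6 should be the shorter, more advanced bond at the transition state and that C5-C7 should be the longer one. The forecaster argued that the binding of the carbonyl should widen this difference. It judged that the aminomethyl substituent on C1 should offset the electronic preference slightly. The forecaster expected moderate asynchrony and nothing extreme.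

For the barrier, the forecaster reasoned from the moderate value it expected for a simple acrylate with cyclopentadiene. The substituent on C1 should raise that value through hindrance and through lost alkene stabilisation. Activation by the thiourea should lower it by a similar or slightly smaller amount. The forecaster judged that these effects would nearly balance. It also reasoned that some contacts between the partners might be partly lost at the transition state.

The drawn structures fix what has to change. In the product C1-C6 and C5-C7 are new bonds, C5-C1, C6-C3 and C8-C7 have dropped to single bonds, and C3-C8 has risen to a double bond. The aryl cyclohexyl thiourea stands unchanged on both sides.

Now the energies. The energies and geometries come from OrbMol v2, which is a neural network potential. The potential aims to copy ωB97M-V with def2-TZVPD. Energies and geometries both carry a correction from a small network taught on similar steps at the potential's target DFT level. Barriers are counted from the path's first minimum, as gas-phase electronic energy; in that minimum the molecules form one complex. Across the whole step the calculation finds a -20.4 kcal/mol reaction energy between the two end minima, the products lying together as one complex. The step has to clear a 20.3 kcal/mol barrier. The blind guess of 18.0 kcal/mol for the barrier was 2.3 kcal/mol too low. The barrier starts from one arrangement and conformer of the partners, and a lower one is not ruled out.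

Wiberg bond orders stem from GFN2-xTB. How far have the bonds changed at the saddle point? The two new bonds carry a bond order of 0.40 for C1-C6 in the transition state and a bond order of 0.22 for C5-C7. The alkene of the substrate shows a bond order of 1.44 for C5-C1. The cyclopentadiene unit has a bond order of 1.42 for C6-C3, a bond order of 1.39 for C3-C8 and a bond order of 1.51 for C8-C7.

The product supplies the reference for the new bonds, with a C1-C6 separation of 1.56 Å at the path's end and C5-C7 measuring 1.57 Å in the path's last minimum. What remains is the pair of distances at the transition state. The optimised structure there has C1-C6 at 2.07 Å at the saddle point. The guess of 2.14 Å for C1-C6 was 0.07 Å too long. The other new bond appears as C5-C7 measuring 2.37 Å at the transition state. The forecast of 2.42 Å for C5-C7 was 0.05 Å too long. The drawing leaves out a hydrogen bond from a hydrogen on nitrogen of the aryl cyclohexyl thiourea to a carbonyl oxygen (two bonds from C5), present at all three points. The carbonyl group on the alkene lies under the diene (endo), and the other approach is not told here.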